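Question: what happens to the bonds when the two molecules of this reaction meet, and how high is the barrier of the step?

In `COC(=O)[C:4]#[N+:7][S-:6].c1coc([C:8]2=[CH:3]CCC2)n1>>COC(=O)[C:4]1=[N:7][S:6][C@:8]2(c3ncco3)CCC[C@H:3]12`, the methyl ester group sits on C4, which is the carbon end of the three-atom chain C4, N7, S6. C4 is triply bonded to N7, and N7 is singly bonded to S6. N7 bears a formal positive charge and S6 a formal negative charge, and S6 has no other neighbour. This first molecule is a nitrile sulfide.

The second molecule is a cyclopentene, and its ring double bond is C3-C8. C8 carries an oxazole ring, attached through the oxazole carbon that stands between the ring oxygen and the ring nitrogen. Its other neighbours are C3 and a ring methylene group. C3 carries one hydrogen, and its other neighbours are C8 and a ring methylene group.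

The two ends of the chain, C4 and S6, are the atoms that can reach the two alkene carbons. The product `COC(=O)[C:4]1=[N:7][S:6][C@:8]2(c3ncco3)CCC[C@H:3]12` shows which end goes where: the ester-bearing C4 is bonded to C3, and S6 is bonded to the oxazole-bearing C8. C4, N7, S6, C8 and C3 make up a new five-membered ring in this product, and it shares C3-C8 with the carbocycle. The ester group stays on C4 and the oxazole ring stays on C8. The formal charges of the chain are gone from the drawn product, and C8 and C3 are drawn as stereocentres. Both new bonds form in the same step.

Each number in a solvent rests on single points at the gas-phase geometries, in electronic energy at B3LYP-D3(BJ)/def2-SVP, and is set against the gas phase; the barrier is counted from the complex of the two partners; up to 0.5 kcal/mol counts as about the same. For this step the calculation finds a barrier of 7.0 kcal/mol in the gas phase. Acetonitrile raises the barrier by 0.4 kcal/mol in the conductor-like model and raises it by 0.7 kcal/mol in SMD: the first counts as about the same as in the gas phase. Toluene raises the barrier by 0.2 kcal/mol in the conductor-like model and raises it by 0.8 kcal/mol in SMD: the first counts as about the same as in the gas phase. In the conductor-like model the barrier comes out about the same in acetonitrile and in toluene: 0.2 kcal/mol apart. The charges are IAO charges. The labelled atoms are C3 and C8 of the ring alkene and C4, N7 and S6 of the chain: C4-C3 and S6-C8 form, C4-N7 drops to a double bond, and C3-C8 drops to a single bond. The labelled atoms bear about as much charge, whatever its sign, at the transition state as at the reactant end of the path. Of every 100 steps computed alike whose labelled atoms bear about as much charge, signs aside, at the transition state, acetonitrile in the conductor-like model lowers the barrier in 48, leaves it about the same in 35 and raises it in 17: this step is one of the 35 with about the same barrier; in SMD acetonitrile raises this step's barrier.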